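In `[H]/N=[C:6](/[CH2:9]O)[CH2:1][C:4](=O)CN>>NC[C:4](=O)[CH2:9]O.N=[C:6]=[CH2:1]`, C9-C4 forms. C9-C6 breaks, and C1-C4 breaks. By its class are meant the steps of two public data sets, computed anew, that share its pattern of bonds formed, broken and changed in order between the same elements. The reactant `[H]/N=[C:6](/[CH2:9]O)[CH2:1][C:4](=O)CN` is an open chain of five carbon atoms with no ring and no formal charge, and it holds an imine carbon and a ketone carbon linked through one methylene group. C6 is the imine carbon: it has a double bond to a nitrogen bearing one hydrogen, and its two single bonds go to C9 and C1. C9 is a methylene carbon bearing a hydroxyl group, so C6 carries a hydroxymethyl group. C1 is the methylene carbon that joins C6 to C4. C4 is the ketone carbon: beyond its oxygen and C1, it bears an aminomethyl group with a primary amine at its end. In the step, C9 passes with its hydroxyl group from C6 to C4, while C1 stays on C6 and parts from C4. C1-C6 rises to a double bond. The imine nitrogen and its hydrogen stay on C6, the ketone oxygen stays on C4, and no hydrogen changes its atom. At the saddle point the reacting atoms C1, C4, C6 and C9 form a ring of four atoms. One molecule gives two: in the ketone `NC[C:4](=O)[CH2:9]O`, C4 bears the hydroxymethyl group through its new bond to C9, and in the ketenimine `[CH2:1]=[C:6]=N`, C6 has double bonds to the nitrogen and to the terminal methylene carbon C1.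
Gas phase, electronic energies, barriers from the minimum at the reactant end of the path; the geometries come from B3LYP-D3(BJ)/def2-SVP. This step's barrier is 90.7 kcal/mol at M06-2X/def2-TZVP and 92.0 kcal/mol at ωB97M-V/def2-TZVP: it moves by +1.3 kcal/mol. The 413 steps of its class computed alike show +0.6 kcal/mol in the median for that change, eight of ten between -0.9 kcal/mol and +1.7 kcal/mol: this step lies inside that span. In eight of ten or more of these steps the class's median, added to the barrier at M06-2X/def2-TZVP, gave the barrier at ωB97M-V/def2-TZVP to within 1.5 kcal/mol: on a next step of the class computed alike allow for that much. For this step too the sum came within the allowance: 91.3 kcal/mol, 0.7 kcal/mol from its barrier at ωB97M-V/def2-TZVP; with nothing added the two barriers lie 1.3 kcal/mol apart; this step is one of the 413 steps counted.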